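What could the forecaster see? You have it in front of you, and it had the same: the structures of this reaction, `c1(C#N)cc(Oc2cc(Cl)[cH:8][cH:7][c:4]2OCCn2c([nH]c(=O)cc2)=O)cc(c1)C#N.[CH3:2]>>c1c(=O)[nH]c(n(CCO[C:4]2C(Oc3cc(C#N)cc(C#N)c3)=CC(Cl)=[CH:8][C@H:7]2[CH3:2])c1)=O`. What could it not see? Any number from the calculation. The change drawn is an addition of a small carbon radical to a carbon of a six-membered aromatic ring.

Read the drawing with me. The bond C7-C2 forms. C7 is a ring carbon bonded to C4 and C8, and C4 carries the oxygen of the side chain. The ring also bears the chlorine and a second oxygen, the one that links it to the dicyanophenyl ring.

So how high should the barrier be? The forecaster reasoned that the ring would pay for giving up its aromatic character. It thought that the new carbon-carbon bond and the spreading of the odd electron would repay part of that cost. The forecaster reasoned from methyl addition to plain benzene as its reference. It argued that spin stabilisation from the two oxygens should lower that reference barrier slightly, but it was mistaken to count both: only the oxygen on C4 can share the odd electron, since the other sits meta to C7. The forecaster reasoned that weak dispersion attraction to this large substrate should lower the barrier a little more, with the energy counted from separated molecules.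

And the new bond, what would you picture for it? The forecaster expected a clearly exothermic step, and it reasoned that the transition state should be early. It concluded that C7-C2 should come out a little longer than in typical additions of this kind.

Now you can open the calculation. Gas-phase electronic energy is meant, measured from the isolated molecules. The neural network potential OrbMol v2 provided both geometries and energies.

How high is the climb? The substrate and the methyl radical face a 7.7 kcal/mol barrier. The blind forecast of 7.5 kcal/mol for the barrier lay 0.2 kcal/mol too low. The barrier rests on a single initial conformer.

And the balance of the two sides? Next comes a reaction energy of -17.1 kcal/mol, between the separated, relaxed molecules of the two sides.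

Turn now to the two ring bonds at C7. The calculation yields a C7-C4 distance of 1.39 Å at the reactant end of the path, beside a C8-C7 length of 1.39 Å in the path's first minimum. Then comes a C7-C4 distance of 1.41 Å at the transition state, with C8-C7 of length 1.42 Å at the saddle. And then you have C7-C4 measuring 1.50 Å at the end of the path, with a C8-C7 separation of 1.50 Å at the path's product end.

What remains is the new bond itself. You find a C7-C2 distance of 1.55 Å at the path's product end, beside C7-C2 of length 2.18 Å in the transition state. The forecast of 2.30 Å for C7-C2 proved 0.12 Å too long. The potential was trained to match ωB97M-V/def2-TZVPD. A shift fitted to DFT on similar steps raised the energy of the separated reactants by four tenths of a kcal/mol.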